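`[H]/N=[C:6](/[C:5](C)=O)[C:2](N)=[CH2:3]`

Four atoms make the ring at the saddle point: C5, C3, C2, C6. I start there. The reactant is `[H]/N=C(\C(=C)N)C(C)=O`, with labels `[H]/N=[C:6](/[C:5](C)=O)[C:2](N)=[CH2:3]`. C6 is the imine carbon. It carries the acetyl carbon C5 on one side and C2 on the other. C2 bears the amino group and is doubly bonded to the methylene end C3.

Now the product, `C[C:5](=O)[CH2:3][C:2](N)=[C:6]=N`. C5 is bonded to C3 there. I read the changes one at a time. C5-C3 forms. C6-C5 breaks. C6-C2 rises to a double bond. C2-C3 drops to a single bond. The acetyl group has moved from C6 to C3, across C2. C6 ends up doubly bonded to both C2 and nitrogen. I commit to that: one step, an acetyl shift, one bond made and one bond broken.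

The convention comes next, once: the level is B3LYP-D3(BJ)/def2-SVP in the gas phase and the energies are given in electronic energy, unless something else is named; a barrier is counted from the minimum at the reactant end of the path. That is also the level at which the saddle point and the minima on both sides were optimised. All other levels are single points on those structures.

What is open? How high is the barrier at the geometry's own level? What does each of the other three levels give for it? By how much does each differ from the geometry's own level?

I take the barriers in order of the names. For the acetyl shift, the barrier in electronic energy above the minimum at the reactant end of the path in the gas phase, always with the saddle point and the minima on both sides as optimised at B3LYP-D3(BJ)/def2-SVP, comes to 66.8 kcal/mol at B3LYP-D3(BJ)/def2-SVP, 67.1 kcal/mol at B3LYP/def2-SVP, 64.6 kcal/mol at M06-2X/def2-TZVP and 65.4 kcal/mol at ωB97M-V/def2-TZVP.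

Now the reaction energies, same order. The optimisation level yields a 15.7 kcal/mol reaction energy in electronic energy between the minima at the two ends of the path at B3LYP-D3(BJ)/def2-SVP in the gas phase. With the dispersion term left off I find a 14.8 kcal/mol reaction energy in electronic energy between the minima at the two ends of the path at B3LYP/def2-SVP//B3LYP-D3(BJ)/def2-SVP in the gas phase. Then comes a 12.9 kcal/mol reaction energy in electronic energy between the minima at the two ends of the path at M06-2X/def2-TZVP//B3LYP-D3(BJ)/def2-SVP in the gas phase. The fourth entry is a 14.0 kcal/mol reaction energy in electronic energy between the minima at the two ends of the path at ωB97M-V/def2-TZVP//B3LYP-D3(BJ)/def2-SVP in the gas phase.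

Only now the shifts of the barrier, same order again. Going from B3LYP-D3(BJ)/def2-SVP to B3LYP/def2-SVP//B3LYP-D3(BJ)/def2-SVP, in electronic energy in the gas phase, moves the barrier, counted from the minimum at the reactant end of the path, by 0.2 kcal/mol, which counts as about the same. Going from B3LYP-D3(BJ)/def2-SVP to M06-2X/def2-TZVP//B3LYP-D3(BJ)/def2-SVP, in electronic energy in the gas phase, lowers the barrier, counted from the minimum at the reactant end of the path, by 2.3 kcal/mol. Going from B3LYP-D3(BJ)/def2-SVP to ωB97M-V/def2-TZVP//B3LYP-D3(BJ)/def2-SVP, in electronic energy in the gas phase, lowers the barrier, counted from the minimum at the reactant end of the path, by 1.4 kcal/mol.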